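Look at the groups around the reacting atoms in `CC[S+:9]([CH2:3][CH3:2])[CH-:5]c1ccccc1F>>[CH2:2]=[CH2:3].CC[S:9][CH2:5]c1ccccc1F`: you have S9 with a formal positive charge, bound to an unlabelled ethyl group, to C3 and to C5. C5 carries a formal negative charge and one hydrogen, and it is joined to a benzene ring with fluorine on the ring carbon next to the point of attachment. C3 is the methylene end of the second ethyl group, and C2 is its methyl end, which holds H2. As drawn, from left to right, this step is an alpha',beta elimination of a free sulfonium ylide over five centres, the ylide carbon taking the beta hydrogen, giving an alkene and a sulfide. Which bonds change, then? You can count three between named atoms. H2-C2 breaks, C3-S9 breaks, and H2-C5 is the new bond. What do you have at the end? C2-C3 rises to a double bond in `C=C`, which leaves with no bond to sulfur. In `CC[S:9][CH2:5]c1ccccc1F`, C5 now bears two hydrogens and no charge, and S9 is a neutral sulfur with two carbon groups. On geometries from B3LYP-D3(BJ)/def2-SVP throughout: electronic energies in the gas phase, with barriers from the reactant at its lowest located minimum. This step's barrier reads 13.4 kcal/mol at B3LYP/def2-SVP and 12.5 kcal/mol at B3LYP-D3(BJ)/def2-SVP, a move by -0.9 kcal/mol. The class's own record, 62 steps computed alike: a median move of +0.2 kcal/mol, eight of ten from -0.9 kcal/mol to +0.8 kcal/mol: this step lies at the lower edge of that span. The class's median move, +0.2 kcal/mol, is slight, and the allowance is what counts; the B3LYP-D3(BJ)/def2-SVP barrier of a next step computed alike is estimated from its B3LYP/def2-SVP barrier by adding the class's median, and 1.1 kcal/mol is the allowance: eight of ten or more of the counted steps lay inside. Left as they are, this step's two barriers are 0.9 kcal/mol apart; the sum with the median, 13.6 kcal/mol, is 1.1 kcal/mol off, within the allowance; for this one step adding the median widens the miss. The 62 steps counted do not include this step. With the geometries unchanged, a better level, ωB97M-V/def2-TZVP, gives this step a barrier of 22.1 kcal/mol.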